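Exam question: for `C[c:7]1[n:4][n:8](C2CCCC2)[c:1](=O)[o:5]1>>C[C:7]#[N+:4][N-:8]C1CCCC1.O=[C:1]=[O:5]`, how do the ring bonds come apart, and how high is the barrier?

C7 carries the methyl group and lies between N4 and O5 in the five-membered ring. N8 carries the cyclopentyl group and lies between N4 and C1. C1 carries the exocyclic oxygen and is bonded to O5. C7-O5 and N8-C1 break.

As drawn, from left to right, this step is a loss of carbon dioxide from a 1,3,4-oxadiazol-2(3H)-one to a nitrile imine.

The forecaster reasoned that the high-energy dipole would make the step strongly uphill. The forecaster concluded that the transition state should lie toward the product side, with both breaking bonds stretched. The forecaster judged C7-O5 to be the weaker partner. It reasoned that the lone pair on N8 would flow through N4 and relieve the electron deficiency at C7. It expected O5 to carry negative charge comfortably on the fragment still joined to C1 and N8. It thought that a break at N8-C1 first would be less favorable, with electron density placed on N8. The forecaster concluded that C7-O5 should lengthen ahead of N8-C1. Carbon dioxide should leave as soon as the second bond gives way, so the forecaster expected a single smooth stage. The forecaster also guessed a value for the barrier from the kind of ring and the gas phase.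

For the energies along the path, unless something else is named, an energy here is an electronic energy at B3LYP-D3(BJ)/def2-SVP in the gas phase, and a barrier is counted from the minimum at the reactant end of the path. Bond orders are Wiberg bond orders in the IAO basis and charges are IAO charges.

Where does the transition state lie? The transition state lies at 50% of the stretch of the path in which the bonds change. The bonds to watch at this point are C7-O5 and N8-C1, and 50% into the stretch of the path in which the bonds change, the electronic energy at B3LYP-D3(BJ)/def2-SVP in the gas phase stands at 55.3 kcal/mol above the minimum at the reactant end of the path; C7-O5 is 2.50 Å long (bond order 0.10), N8-C1 is 1.67 Å long (0.61).

Do C7-O5 and N8-C1 change together or one after the other? The blind forecast that C7-O5 would change before N8-C1 along the path holds: along the path C7-O5 changes before N8-C1. C7-O5 reaches half of its change at 25% of the stretch of the path in which the bonds change, and N8-C1 reaches half of its change at 52% of that stretch.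

On the position of the transition state, the blind forecast that the transition state would be late holds: the two breaking bonds have made 70% of their change in bond order at the transition state, on average: by that measure (under 40% early, over 60% late) it is late; where it lies on the way, in per cent of the stretch, is another measure. The blind forecast that the path would run in one stage holds: the path runs in one stage.

How high is the transition state? The calculation gives a 60.4 kcal/mol barrier in electronic energy above the minimum at the reactant end of the path at ωB97M-V/def2-TZVP//B3LYP-D3(BJ)/def2-SVP in the gas phase. Its companion figure is a 55.3 kcal/mol barrier in electronic energy above the minimum at the reactant end of the path at B3LYP-D3(BJ)/def2-SVP in the gas phase. The blind forecast of 38.0 kcal/mol for the barrier in electronic energy above the minimum at the reactant end of the path at B3LYP-D3(BJ)/def2-SVP in the gas phase was 17.3 kcal/mol too low.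

Next come C7-O5 and N8-C1 once more, and 99% into the stretch of the path in which the bonds change, the electronic energy at B3LYP-D3(BJ)/def2-SVP in the gas phase stands at 50.3 kcal/mol above the minimum at the reactant end of the path; C7-O5 is 3.05 Å long (bond order 0.01), N8-C1 is 2.24 Å long (0.14).

The point at 99% of that stretch is not the path's end: its energy stands 5.5 kcal/mol above the minimum at the product end of the path.

The computed step shows a 44.8 kcal/mol reaction energy in electronic energy between the minima at the two ends of the path at B3LYP-D3(BJ)/def2-SVP in the gas phase.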